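`[CH:2]#[N+:7][CH2-:6].C[C:5]([N+](=O)[O-])=[CH2:4]>>C[C@:5]1([N+](=O)[O-])[CH2:6][N:7]=[CH:2][CH2:4]1`

`C[C:2]#[N+:7][CH2-:6].C[C:5]([N+](=O)[O-])=[CH2:4]>>C[C:2]1=[N:7][CH2:6][C@@:5](C)([N+](=O)[O-])[CH2:4]1`

The two reactions shown share their class: either one, taken from left to right as drawn, is a 1,3-dipolar cycloaddition of a nitrile ylide to an alkene.

Both the hydrogen member and the methyl member have the same alkene on the left-hand side, with a methylene end at C4 and a nitro group and a methyl group on C5. Its partner on that side is a nitrile ylide: a methylene carbon C6 with a formal negative charge, bonded to N7, which has a formal positive charge and a triple bond to C2. The right-hand side of each reaction is one molecule, a five-membered ring of C2, C4, C5, C6 and N7. This ring has two bonds that the left-hand side has not: C2-C4 and C5-C6. No bond between two atoms is gone. The C4-C5 double bond drops to a single bond, the triple bond at N7 appears as a double bond in the ring, and the formal charges of the ylide are gone. The one group that is changed sits directly on C2, an atom of the new C2-C4 bond: the hydrogen member has a hydrogen there, the methyl member a methyl group. On the left-hand side this group stands at the end of the triple bond; on the right-hand side it stands on the ring carbon that is double-bonded to N7 and singly bonded to C4.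

Structures are not part of the comparison: reactants and products are those of B3LYP-D3(BJ)/def2-SVP, and so are the harmonic frequencies; for both members the reaction energy is taken between the separate, relaxed molecules of the two sides, right-hand side less left-hand side; only the kind of energy changes; level and medium stay B3LYP-D3(BJ)/def2-SVP and the gas phase; a difference of 1.0 kcal/mol or less is too close to call; above that, the lower reaction energy is the more negative or less positive one; in the free energies the temperature is 298.15 K and each molecule is an ideal gas at 1 atm; a product that is one molecule has less free motion than the two reactants had, and only the free energy counts that loss of entropy. In electronic energy, -71.1 kcal/mol is computed as the reaction energy of the hydrogen member, -72.9 kcal/mol as that of the methyl member: a difference of 1.8 kcal/mol, and the methyl member lies lower. Taken in free energy, the reaction energy is -52.0 kcal/mol in the hydrogen member's case and -54.0 kcal/mol in the methyl member's: the methyl member is lower in reaction energy by 2.0 kcal/mol. Subtracting the hydrogen member's reaction energy from the methyl member's gives the energy of a formal exchange: the methyl member's reaction forwards, the hydrogen member's backwards. From electronic energy to free energy, +19.1 kcal/mol is the shift of the hydrogen member's reaction energy and +18.9 kcal/mol that of the methyl member's; the difference was -1.8 kcal/mol and becomes -2.0 kcal/mol: a change of 0.2 kcal/mol. The count for this class covers 328 pairs built from 315 reactions: by size, reaction energies shift by 19.5 kcal/mol in the median and differences change by 0.5 kcal/mol; eight in ten differences change by no more than 0.9 kcal/mol; a lower member is named in electronic energy in 225 pairs; in free energy that member stays lower in 198, gives way in none, and the call is too close in 27; this pair is one of the pairs counted for the class. In the case of one more pair from this class, carry the difference in electronic energy over unchanged; eight times out of ten the difference in free energy lies within 0.9 kcal/mol of that; of the 225 ranked pairs the ranking survives in 198; for a single reaction energy the median shift is 19.5 kcal/mol: at least twice a difference's 0.5 kcal/mol; the counts compare one setting with the other and give no verdict on the harmonic treatment. This pair: a change of 0.2 kcal/mol in the difference, within the 0.9 kcal/mol that covers eight pairs in ten; and the methyl member keeps the lower reaction energy from electronic energy to free energy.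

How often such an estimate holds was counted on some computed cases of the class; for further cases it may hold less often.

The electronic reaction energies are better taken from ωB97M-V/def2-TZVP, which on the same geometries gives -77.6 kcal/mol for the hydrogen member and -79.9 kcal/mol for the methyl member.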